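`C[Se@:5](=[O:9])[CH2:4][CH:7]1CCCC1`

Five atoms make up the ring at the saddle point: Se5, O9, H7, C7 and C4. I start from the reactant, `C[Se@:5](=[O:9])[CH2:4][CH:7]1CCCC1`. Se5 carries a methyl group, the oxygen O9 and the methylene carbon C4. C4 is bonded to C7, a member of the cyclopentane ring, and C7 holds H7. The products are `C[Se:5][OH:9]` and `C1CC[C:7](=[CH2:4])C1`.

Bond bookkeeping, read straight off the drawings. H7-O9 forms. H7-C7 breaks. C4-Se5 breaks. C7-C4 rises to a double bond, which ends up exocyclic on the carbocycle. Se5-O9 drops to a single bond. The whole reaction is `C[Se@:5](=[O:9])[CH2:4][CH:7]1CCCC1>>C[Se:5][OH:9].C1CC[C:7](=[CH2:4])C1`.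

The saddle point and the minima on both sides were optimised at B3LYP-D3(BJ)/def2-SVP; every other level named below is a single point on those geometries. Convention for these notes: barriers are counted from the reactant at its lowest located minimum; unless something else is named they are given in electronic energy, in the gas phase, at B3LYP-D3(BJ)/def2-SVP.

Questions to keep open while reading on. How much does the barrier of this step depend on the level that is named with it? What does each change of level do to it? And where does the reaction energy land?

Shifts come before the values, dispersion term removed to begin with: in electronic energy in the gas phase, the change from B3LYP-D3(BJ)/def2-SVP to B3LYP/def2-SVP//B3LYP-D3(BJ)/def2-SVP moves the barrier, counted from the reactant at its lowest located minimum, by 0.4 kcal/mol, which counts as about the same. Next the other basis set: in electronic energy in the gas phase, the change from B3LYP-D3(BJ)/def2-SVP to B3LYP-D3(BJ)/6-31G(d)//B3LYP-D3(BJ)/def2-SVP raises the barrier, counted from the reactant at its lowest located minimum, by 2.3 kcal/mol. Then the second hybrid: in electronic energy in the gas phase, the change from B3LYP-D3(BJ)/def2-SVP to PBE0-D3(BJ)/def2-SVP//B3LYP-D3(BJ)/def2-SVP raises the barrier, counted from the reactant at its lowest located minimum, by 1.4 kcal/mol. The remaining level changes both things at once: in electronic energy in the gas phase, the change from B3LYP-D3(BJ)/def2-SVP to ωB97M-V/def2-TZVP//B3LYP-D3(BJ)/def2-SVP raises the barrier, counted from the reactant at its lowest located minimum, by 7.8 kcal/mol.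

Now the values themselves, same order: the barrier in electronic energy above the reactant at its lowest located minimum in the gas phase, always with the saddle point and the minima on both sides as optimised at B3LYP-D3(BJ)/def2-SVP, comes to 18.8 kcal/mol at B3LYP-D3(BJ)/def2-SVP, 18.4 kcal/mol at B3LYP/def2-SVP, 21.1 kcal/mol at B3LYP-D3(BJ)/6-31G(d), 20.2 kcal/mol at PBE0-D3(BJ)/def2-SVP and 26.6 kcal/mol at ωB97M-V/def2-TZVP.

Reaction energies get their own paragraph. The geometry's own level gives a 0.0 kcal/mol reaction energy in electronic energy between the separate, relaxed molecules of the two sides at B3LYP-D3(BJ)/def2-SVP in the gas phase. Next I note a -7.2 kcal/mol reaction energy in electronic energy between the separate, relaxed molecules of the two sides at B3LYP/def2-SVP//B3LYP-D3(BJ)/def2-SVP in the gas phase. With the other basis set the calculation has a 2.8 kcal/mol reaction energy in electronic energy between the separate, relaxed molecules of the two sides at B3LYP-D3(BJ)/6-31G(d)//B3LYP-D3(BJ)/def2-SVP in the gas phase. The second hybrid comes out with a 3.4 kcal/mol reaction energy in electronic energy between the separate, relaxed molecules of the two sides at PBE0-D3(BJ)/def2-SVP//B3LYP-D3(BJ)/def2-SVP in the gas phase. The final entry is a -0.4 kcal/mol reaction energy in electronic energy between the separate, relaxed molecules of the two sides at ωB97M-V/def2-TZVP//B3LYP-D3(BJ)/def2-SVP in the gas phase.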